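What did the forecaster have in front of it, and what was withheld? It had the drawn structures, the list of bonds that change, and the question. It had no energy, no length and no bond order from any calculation.

The structures themselves can be read by anyone. The reactant is `CC(C=O)C(=O)ON`, written with labels as `C[CH:6]([CH:1]=O)[C:4](=O)[O:7]N`. The carbon C6 bears a methyl group, the formyl carbon C1 and the acyl carbon C4. The oxygen O7 links C4 to an amino group. The products are `C[CH:6]=[C:4]=O` and `N[O:7][CH:1]=O`. To get there, C6-C1 breaks, C4-O7 breaks, and C1-O7 forms. The reacting atoms C6, C1, O7 and C4 close a ring of four atoms at the transition state.

The forecaster reasoned that a four-membered ring of reacting atoms should make the step costly. It thought that the lone pairs on O7 could reach the formyl carbon in the manner of a nucleophilic addition. It argued that C6 would be stabilised as the formyl group leaves, since the nascent cumulated fragment could spread the developing charge. The forecaster judged that the amino group on O7 would help the breaking of the acyl link, and that it would hinder the making of the new one. From this balance it expected a barrier below that of a purely hydrocarbon process of the same ring size. For the geometry, the forecaster pictured the new carbon-oxygen contact as partly made and the old carbon-carbon bond as stretched. It reasoned that making and breaking would advance side by side, so the transition state should sit midway between the two ends.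

What has to be known to begin with? Whether there is a single saddle point to talk about at all. On that, the path runs in one stage.

Next, where do the atoms stand? The bond to the formyl carbon starts with C6-C1 measuring 1.52 Å at the reactant end of the path, and the optimised saddle point has C6-C1 measuring 2.18 Å at the transition state. The forecast of 2.05 Å for C6-C1 is 0.13 Å shorter than the calculated value and counts as a hit.

What of the new bond to oxygen? It ends as C1-O7 measuring 1.35 Å at the product end of the path, and on the way the saddle point shows C1-O7 measuring 1.65 Å at the transition state. For this distance, the forecast of 1.85 Å for C1-O7 is 0.20 Å longer than the calculated value.

The third bond of the ring had no committed value, yet it belongs to the geometry. It begins with C4-O7 measuring 1.35 Å at the reactant end of the path and passes through C4-O7 measuring 1.67 Å at the transition state.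

Lengths alone do not say how much bonding is left. A convention is needed for that: the bond orders are of Wiberg's kind, in the IAO basis and the charges are IAO charges, at B3LYP-D3(BJ)/def2-SVP. Bond by bond, C1-O7 has covered 52% of the way to its product bond order at the transition state, C6-C1 has covered 66% of the way to its product bond order, and C4-O7 has covered 51% of the way to its product bond order. For the two breaking bonds, the bond order of C4-O7 at the transition state, 0.54, is larger than that of C6-C1, 0.32. The bond between C6 and C4 shows a bond order of 1.35 for C6-C4 at the transition state. As an overall figure, on average the three forming and breaking bonds stand at 56% of their change in bond order. Where on the path does that place the saddle point? The blind forecast that the transition state would be central holds: the transition state is central.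

How high is it, and counted from where? The convention comes in here: energies are given in electronic energy at ωB97M-V/def2-TZVP//B3LYP-D3(BJ)/def2-SVP in the gas phase, unless something else is named, and a barrier is counted from the minimum at the reactant end of the path. The two ends of the path are separated by a reaction energy of 22.2 kcal/mol in electronic energy between the minima at the two ends of the path at ωB97M-V/def2-TZVP//B3LYP-D3(BJ)/def2-SVP in the gas phase. Does the height depend on the functional? One functional yields a barrier in electronic energy above the minimum at the reactant end of the path at B3LYP-D3(BJ)/def2-SVP in the gas phase that comes to 57.2 kcal/mol. Another yields a barrier in electronic energy above the minimum at the reactant end of the path at M06-2X/def2-TZVP//B3LYP-D3(BJ)/def2-SVP in the gas phase that comes to 61.5 kcal/mol. The reference calculation has a barrier in electronic energy above the minimum at the reactant end of the path at ωB97M-V/def2-TZVP//B3LYP-D3(BJ)/def2-SVP in the gas phase that comes to 61.4 kcal/mol. Against that number, the blind forecast of 49.0 kcal/mol for the barrier in electronic energy above the minimum at the reactant end of the path at ωB97M-V/def2-TZVP//B3LYP-D3(BJ)/def2-SVP in the gas phase lies 12.4 kcal/mol under the calculated value.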